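`C/[C:3](CC#N)=[S+:1]\[O-:2].C[C:5]#[C:7]Br>>C[C@@:3]1(CC#N)[S:1][O:2][C:7](Br)=[C:5]1C`

`C/[C:3](c1c(F)c(F)c(F)c(F)c1F)=[S+:1]\[O-:2].C[C:5]#[C:7]Br>>C[C@@:3]1(c2c(F)c(F)c(F)c(F)c2F)[S:1][O:2][C:7](Br)=[C:5]1C`

Each of the two reactions drawn here, read from left to right, is a 1,3-dipolar cycloaddition of a sulfine (a thiocarbonyl oxide) to an alkyne.

The single change between the two structures is the group on C3. The cyanomethyl member carries there a methylene unit that bears a cyano group, and the pentafluorophenyl member carries a benzene ring bonded to C3 through one ring carbon, with a fluorine atom on each of the other five ring carbons. The rest of the drawing is common to both members. Each sulfine has C3 doubly bonded to S1, which bears the formal positive charge, and S1 singly bonded to O2, which bears the formal negative charge; C3 also holds a methyl group. The partner in each reaction is the same alkyne, with a methyl group on C5 and a bromine atom on C7. In both reactions two new bonds form, C3-C5 and O2-C7, and no bond is drawn as breaking. C3-S1 drops to a single bond, and C5-C7, a triple bond in the alkyne, is a double bond in the product. The changed group sits directly on C3, an atom of the new bond C3-C5, and stands outside the ring that closes. Each product is a neutral five-membered ring running from C3 through S1, O2, C7 and C5 back to C3. In it, C3 is a stereocentre bearing the methyl group and the changed group, C5 bears its methyl group, and C7 bears its bromine atom.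

The numbers compared are electronic energies at B3LYP-D3(BJ)/def2-SVP; the energies in both media rest on the geometries optimised in the gas phase; both members' barriers are counted from the separated molecules; no lower barrier is named where the two lie within 1.0 kcal/mol.

In the gas phase, the cyanomethyl member has a barrier of 17.5 kcal/mol and the pentafluorophenyl member one of 15.7 kcal/mol; the pentafluorophenyl member's is the lower by 1.8 kcal/mol.

The cyanomethyl member's barrier stands at 19.1 kcal/mol and the pentafluorophenyl member's at 17.5 kcal/mol in a conductor-like polarizable continuum model of acetonitrile; the pentafluorophenyl member's is the lower by 1.6 kcal/mol.

The cyanomethyl member's barrier moves by +1.6 kcal/mol from the gas phase to the conductor-like model of acetonitrile, the pentafluorophenyl member's by +1.8 kcal/mol; with its sign, as the pentafluorophenyl member's barrier less the cyanomethyl member's, the gap reads -1.8 kcal/mol and then -1.6 kcal/mol: a move of 0.2 kcal/mol.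

Among 562 counted pairs that 457 reactions of the class form, 3.0 kcal/mol is the median size of a barrier's move and 0.4 kcal/mol that of a gap's; eight of ten gaps move by 1.0 kcal/mol or less; among the 276 pairs with a called gap in the gas phase the order is the same in the conductor-like model of acetonitrile for 221, the other way round for 1 and too close to call for 54; the count takes in this pair too.

For a further pair of this class, carry the gap over from the gas phase to the conductor-like model of acetonitrile unchanged and allow 1.0 kcal/mol, which covers eight cases of ten; the barriers themselves move at least twice as far: 3.0 kcal/mol in the median against 0.4 kcal/mol; how true the continuum model is lies outside these numbers.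

Worked on this pair: a move of 0.2 kcal/mol, within the allowance of 1.0 kcal/mol; the pentafluorophenyl member has the lower barrier in the gas phase and in the conductor-like model of acetonitrile alike: the order holds.

How often such an estimate holds was counted on some computed cases of the class; for further cases it may hold less often.

Oxidised sulfur needs a larger basis than def2-SVP. With the geometries unchanged, a better level, ωB97M-V/def2-TZVP, gives gas-phase barriers of 26.9 kcal/mol for the cyanomethyl member and 25.9 kcal/mol for the pentafluorophenyl member.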